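What sits on the atoms that react in `COC(=O)[C:2]1=[C:7](C)[C@@H:3]2[CH:11]=[CH:6][C@H:4]1[CH2:9][CH2:1]2>>COC(=O)[c:2]1[c:7](C)[cH:3][cH:11][cH:6][cH:4]1.[CH2:9]=[CH2:1]`? C3 and C4 are the two bridgeheads. C4 is joined to C2, which carries the ester group, and C3 is joined to C7, which carries the methyl group. C2 and C7 share one ring double bond, and C6 and C11 share the other. C1 and C9 form the saturated bridge and carry no substituent. What has to change? C3-C1 breaks and C4-C9 breaks. The bridge leaves as `C=C`, and the ring with both groups remains as `COC(=O)c1ccccc1C`. The step drawn here, read from left to right, is a retro-Diels-Alder loss of an alkene from a bicyclooctadiene to an arene.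

What should this cost? The forecaster reasoned that two sigma bonds would have to break together, and that the growing arene ring should ease the climb. The ester group next to the breaking bond at C4 should lower the barrier slightly by polarising the transition state. And what should the balance be? The forecaster reasoned that one new pi bond and the arene ring should outweigh the two lost sigma bonds, and that the conjugated ester group should add to the gain. The reaction was expected to release energy overall.

Before any number can mean anything, its terms must be fixed. The setting, unless another is named: electronic energy, ωB97M-V/def2-TZVP//B3LYP-D3(BJ)/def2-SVP, the gas phase, with a barrier measured from the reactant at its lowest located minimum. How high is the saddle point, then? The calculation gives a 36.5 kcal/mol barrier in electronic energy above the reactant at its lowest located minimum at ωB97M-V/def2-TZVP//B3LYP-D3(BJ)/def2-SVP in the gas phase. The blind forecast of 37.0 kcal/mol for the barrier in electronic energy above the reactant at its lowest located minimum at ωB97M-V/def2-TZVP//B3LYP-D3(BJ)/def2-SVP in the gas phase proved 0.5 kcal/mol too high, which counts as a hit.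

Does that number hang on where the count begins? The path offers a second zero of its own, and from there the climb comes to a 36.5 kcal/mol barrier in electronic energy above the minimum at the reactant end of the path at ωB97M-V/def2-TZVP//B3LYP-D3(BJ)/def2-SVP in the gas phase.

Does it hang on the method applied to the same structures? Keeping the structures of the saddle point and of the minima on both sides as B3LYP-D3(BJ)/def2-SVP gave them, the barrier in electronic energy above the reactant at its lowest located minimum in the gas phase is 30.5 kcal/mol at B3LYP-D3(BJ)/def2-SVP, 27.8 kcal/mol at B3LYP-D3(BJ)/def2-TZVP, 33.2 kcal/mol at M06-2X/def2-TZVP, 37.3 kcal/mol at ωB97X-D/6-311+G(d,p) and 36.5 kcal/mol at ωB97M-V/def2-TZVP. How far does each single change move the number? With B3LYP-D3(BJ)/def2-SVP as the reference, B3LYP-D3(BJ)/def2-TZVP//B3LYP-D3(BJ)/def2-SVP gives a barrier, counted from the reactant at its lowest located minimum, that is 2.7 kcal/mol lower, in electronic energy in the gas phase. Next, with B3LYP-D3(BJ)/def2-SVP as the reference, M06-2X/def2-TZVP//B3LYP-D3(BJ)/def2-SVP gives a barrier, counted from the reactant at its lowest located minimum, that is 2.7 kcal/mol higher, in electronic energy in the gas phase. Then, with B3LYP-D3(BJ)/def2-SVP as the reference, ωB97X-D/6-311+G(d,p)//B3LYP-D3(BJ)/def2-SVP gives a barrier, counted from the reactant at its lowest located minimum, that is 6.8 kcal/mol higher, in electronic energy in the gas phase.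

Where does the step lead? The path ends with a reaction energy of 1.5 kcal/mol in electronic energy between the minima at the two ends of the path at ωB97M-V/def2-TZVP//B3LYP-D3(BJ)/def2-SVP in the gas phase. Another method offers a reaction energy of -3.5 kcal/mol in electronic energy between the minima at the two ends of the path at B3LYP-D3(BJ)/def2-SVP in the gas phase. Separation brings a reaction energy of 4.6 kcal/mol in electronic energy between the separate, relaxed molecules of the two sides at ωB97M-V/def2-TZVP//B3LYP-D3(BJ)/def2-SVP in the gas phase. The blind forecast of -12.0 kcal/mol for the reaction energy in electronic energy between the separate, relaxed molecules of the two sides at ωB97M-V/def2-TZVP//B3LYP-D3(BJ)/def2-SVP in the gas phase proved 16.6 kcal/mol too low.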